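The ring of atoms in which the bonds change in `C=C/[CH:6]=[N+:2](/C)[O-:1].CN(C)C(=O)[C:5]#[N:9]>>C=C[C@@H:6]1[N:2](C)[O:1][C:5](C(=O)N(C)C)=[N:9]1` has five members: O1, N2, C6, N9 and C5. Three of these atoms belong to one molecule and form an open chain. O1 bears a formal negative charge and is singly bonded to N2. N2 bears a formal positive charge and a methyl group, and is doubly bonded to C6. C6 carries one hydrogen and a vinyl group. The other molecule supplies the remaining two atoms as a cyano group: C5 is triply bonded to N9, and its one other bond goes to the carbonyl carbon of a dimethylamide group. N9 bears no substituent. Two bonds form: C6-N9 joins the carbon end of the chain to the nitrogen of the cyano group, and O1-C5 joins the oxygen end to the carbon of that group. C6-N2 drops to a single bond, and N9-C5 drops to a double bond. The product holds a new five-membered ring and bears no formal charges. C6 now has four single bonds and is a stereocentre, and N9 is joined to both C5 and C6. We have computed 32 reactions of this reaction's class ourselves and counted them into a card (a summary in numbers, counted over reactions of one class); as drawn, each of them is a 1,3-dipolar cycloaddition of a nitrone to a nitrile; all of them pair a nitrone with a cyanoformate ester, a carbamoyl cyanide, a sulfonyl cyanide or an N,N-disubstituted cyanamide. Electronic energies throughout, at ωB97M-V/def2-TZVP//B3LYP-D3(BJ)/def2-SVP in the gas phase; barriers are measured from the separated molecules. The barriers on the card centre on a median of 7.8 kcal/mol and, for eight of ten, stay between 3.2 kcal/mol and 12.9 kcal/mol. Tried on its own members, each left out in turn, the median of the others misses the calculated barrier by 3.6 kcal/mol on the mean; 19% of these estimates lie within two kcal/mol. The other members' median gives this reaction 7.4 kcal/mol. This reaction's calculated barrier is 11.9 kcal/mol. Held against the range that eight in ten of the card's barriers fill, this barrier lies inside it. The estimate missed by 4.5 kcal/mol, too low; that is larger than the card's mean error of 3.6 kcal/mol. At the saddle point, for C6-N9 the card's middle eight tenths run from 1.98 Å to 2.14 Å, the card's estimate is 2.07 Å, the calculated length 2.04 Å; for O1-C5 the card's middle eight tenths run from 1.76 Å to 1.98 Å, the card's estimate is 1.83 Å, the calculated length 1.80 Å.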